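Start with what is drawn. Partner A is `CC(=O)[C:7]#[N+:4][O-:3]`, which bears O3, N4 and C7, and partner B is `C[C:6]#[C:1]CO`, which bears C1 and C6. In partner A, C7 carries an acetyl group and is joined to N4, which bears the formal positive charge, while O3 at the end of the chain bears the negative one. In partner B, C6 carries a methyl group and C1 a hydroxymethyl group.

Which bonds have to change? The product `CC(=O)[c:7]1[n:4][o:3][c:1](CO)[c:6]1C` is a ring of five atoms. To close it, C7-C6 forms and O3-C1 forms, and the reacting atoms make a ring of five atoms at the transition state.

What would one expect from these groups? The forecaster reasoned that the acetyl group should make partner A the better taker of electrons. It thought that the alkyne would be only weakly activated, and that bending its linear triple bond would have to be paid for. The forecaster judged that a moderate climb should result. The forecaster argued that the methyl-bearing carbon would be the better giver of electrons toward the acetyl-bearing carbon, so the carbon-carbon contact should be the closer and further developed of the two. The carbon-oxygen bond was expected to trail at a greater distance.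

How long are the forming bonds at the saddle point? The optimised structure has 2.24 Å for C7-C6 and 2.53 Å for O3-C1 at the transition state. On the carbon-carbon distance, the forecast of 2.20 Å for C7-C6 was 0.04 Å too short, which counts as a hit. The forecast of 2.50 Å for O3-C1 was 0.03 Å too short, which counts as a hit.

How far has each bond come? A word on definitions: charges are IAO charges and bond orders are Wiberg bond orders in the IAO basis, at B3LYP-D3(BJ)/def2-SVP. In these terms, C7-C6 has covered 22% of the way to its product bond order at the transition state, and O3-C1 has covered 13% of the way to its product bond order. As for the sequence, along the path C7-C6 changes before O3-C1. Regarding the relative progress of the two, the blind forecast that C7-C6 would be further along than O3-C1 at the transition state has the numbers leaning in its favour: they put C7-C6 ahead, though not by enough on every measure for a firm call.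

How high is the climb? The convention comes in here: barriers are counted from the separated molecules; unless something else is named they are given in electronic energy, in the gas phase, at ωB97M-V/def2-TZVP//B3LYP-D3(BJ)/def2-SVP. The calculation finds a barrier in electronic energy above the separated molecules at ωB97M-V/def2-TZVP//B3LYP-D3(BJ)/def2-SVP in the gas phase that comes to 12.0 kcal/mol. Set against that number, the blind forecast of 13.0 kcal/mol for the barrier in electronic energy above the separated molecules at ωB97M-V/def2-TZVP//B3LYP-D3(BJ)/def2-SVP in the gas phase was 1.0 kcal/mol too high, which counts as a hit.

Where does the step end? The closed ring lies at a -87.0 kcal/mol reaction energy in electronic energy between the separate, relaxed molecules of the two sides at ωB97M-V/def2-TZVP//B3LYP-D3(BJ)/def2-SVP in the gas phase.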